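`[NH:4]=[NH+:3][NH-:1].CO[CH:2]=[CH2:5]`

The methoxy group stands on C2 of `[CH2:5]=[CH:2]OC`, and its neighbour C5 is a methylene end. In `[NH:4]=[NH+:3][NH-:1]` each of the three nitrogens bears one hydrogen: N4 is the neutral end, doubly bonded to N3, which carries the positive formal charge, and N1 at the other end carries the negative one. In the drawn product `CO[C@@H:2]1[CH2:5][NH:4][NH:3][NH:1]1`, N4-C5 and N1-C2 are the two new bonds, and they close a saturated ring of five atoms holding C2, C5 and the three nitrogens, with the methoxy group still on C2. N4-N3 drops to a single bond, and C5-C2 drops to a single bond.

At the saddle point the reacting atoms form a ring of five atoms, and its shape is exo. The saddle point and the minima on both sides were optimised at B3LYP-D3(BJ)/def2-SVP. How high is the barrier to this step at that level, and what is the reaction energy? What do other levels give for these two quantities on those structures, and how far does each new barrier lie from the one at the geometry's own level?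

The level is B3LYP-D3(BJ)/def2-SVP in the gas phase and the energies are given in electronic energy, unless something else is named; a barrier is counted from the separated molecules. For the step, the calculation finds a barrier in electronic energy above the separated molecules at B3LYP-D3(BJ)/def2-SVP in the gas phase that comes to 13.8 kcal/mol. Between its two sides stands a reaction energy of -33.3 kcal/mol in electronic energy between the separate, relaxed molecules of the two sides at B3LYP-D3(BJ)/def2-SVP in the gas phase.

Two single points on those structures come next. The first brings a barrier in electronic energy above the separated molecules at ωB97X-D/6-311+G(d,p)//B3LYP-D3(BJ)/def2-SVP in the gas phase that comes to 18.8 kcal/mol. Its counterpart for the two sides of the step is a reaction energy of -37.4 kcal/mol in electronic energy between the separate, relaxed molecules of the two sides at ωB97X-D/6-311+G(d,p)//B3LYP-D3(BJ)/def2-SVP in the gas phase. How far does this barrier lie from the geometry's own level? Set against B3LYP-D3(BJ)/def2-SVP, ωB97X-D/6-311+G(d,p)//B3LYP-D3(BJ)/def2-SVP raises the barrier, counted from the separated molecules, by 5.0 kcal/mol, both in electronic energy in the gas phase.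

The next single point changes the basis set. Here the step has a barrier in electronic energy above the separated molecules at ωB97X-D/def2-TZVP//B3LYP-D3(BJ)/def2-SVP in the gas phase that comes to 20.3 kcal/mol. For its two sides there is a reaction energy of -35.1 kcal/mol in electronic energy between the separate, relaxed molecules of the two sides at ωB97X-D/def2-TZVP//B3LYP-D3(BJ)/def2-SVP in the gas phase. And the distance of this barrier from the geometry's own level? Set against B3LYP-D3(BJ)/def2-SVP, ωB97X-D/def2-TZVP//B3LYP-D3(BJ)/def2-SVP raises the barrier, counted from the separated molecules, by 6.5 kcal/mol, both in electronic energy in the gas phase.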